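Notes on this step: `[c:7]1c(c(c(C(=O)Nc2nc3ccc(cc3s2)Cl)cc1)O)OC[CH:3]=[CH2:2]>>C1Oc2c(O)c(C(=O)Nc3nc4ccc(cc4s3)Cl)cc[c:7]2[CH2:2][CH:3]1`. C7 is the ring carbon with the open valence, and one of its ring neighbours carries the allyloxy group through its oxygen. The other neighbour of C7 is a plain ring carbon with its hydrogen. Past the allyloxy-bearing carbon comes the carbon with the hydroxyl group, and then the carbon with the amide carbonyl; the amide nitrogen bears a fused two-ring system with nitrogen, sulfur and a chlorine. Along the allyl chain: oxygen, methylene, C3, then C2, with C3 and C2 joined by the double bond and C2 as the terminal methylene.

The drawing shows a closure of a six-membered ring by an aryl radical onto an allyl group. One bond forms, C2-C7. C2-C3 falls to a single bond. In the product the open valence sits on C3, and the new ring runs through C7, C2, C3, the methylene, the oxygen and the ring carbon that bears it.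

Open questions: how close do C2 and C7 stand at the transition state, and how does C2-C3 look there? The optimised structures have C2-C7 measuring 2.31 Å at the saddle and C2-C7 at 1.51 Å at the product end. The other bond comes out as C2-C3 at 1.32 Å at the start of the path, C2-C3 at 1.34 Å in the transition structure and C2-C3 at 1.48 Å at the end of the path.

That leaves the energy: how large is the barrier, and where does the step finish? For the energies, barriers start from the minimum at the start of the path, as gas-phase electronic energy. The origin of both geometries and energies is OrbMol v2 (a neural network potential). The closure comes with a barrier of 6.9 kcal/mol. The balance of the step is a reaction energy of -39.4 kcal/mol between the two end minima. One initial conformer underlies the barrier. The potential mimics ωB97M-V/def2-TZVPD.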